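As drawn, `C/[CH:8]=[CH:1]/C.Fc1cc(F)cc([C:7](=[O:5])[O:9][OH:10])c1>>C[C@@H:8]1[C@@H:1](C)[O:10]1.Fc1cc(F)cc([C:7]([OH:5])=[O:9])c1` brings the alkene `C/[CH:8]=[CH:1]/C` to the peroxy acid `[O:5]=[C:7]([O:9][OH:10])c1cc(F)cc(F)c1`. O10 is the outer oxygen of the peroxide unit: it carries H10 and is bonded to O9, and O9 is bonded to C7, which also carries the carbonyl oxygen O5. C8-O10 and C1-O10 form, closing the epoxide ring of `C[C@H:8]1[O:10][C@@H:1]1C`, while O10-O9 and O10-H10 break and H10-O5 forms. C8-C1 drops to a single bond, O9-C7 rises to a double bond and C7-O5 drops to a single bond, which leaves the carboxylic acid `O=C(O)c1cc(F)cc(F)c1` as the other product.

The second reaction differs in one group: the 3,5-difluorophenyl ring on C7 is replaced by an isopropyl group in `CC(C)[C:7](=[O:5])[O:9][OH:10]`, and the alkene stays the same. The group is joined to C7, and C7 is joined to O5 and O9, the atoms at which H10 arrives and O10 departs.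

The forecaster reasoned that the alkene would act as the nucleophile and O10 as the electrophile. It argued that the pull of the acyl group on electron density would decide how electrophilic O10 should be. The forecaster expected the two fluorines on the ring to withdraw electron density by induction and the ring to conjugate with the carbonyl. It reasoned that the isopropyl group would donate weakly and leave O10 a poorer electrophile. The forecaster expected the 3,5-difluorophenyl member to have the lower barrier, and it guessed the size of the gap as well.

The setting, unless another is named: electronic energy, ωB97M-V/def2-TZVP//B3LYP-D3(BJ)/def2-SVP, the gas phase, with a barrier measured from the separated molecules. The blind forecast that the 3,5-difluorophenyl member would have the lower barrier holds: the barrier in electronic energy above the separated molecules at ωB97M-V/def2-TZVP//B3LYP-D3(BJ)/def2-SVP in the gas phase for the 3,5-difluorophenyl member, 18.5 kcal/mol, is lower than that for the isopropyl member, 21.5 kcal/mol. On the size of the difference, the blind forecast of 2.5 kcal/mol for the gap by which the 3,5-difluorophenyl member would lie below the other, both barriers taken in electronic energy above the separated molecules at ωB97M-V/def2-TZVP//B3LYP-D3(BJ)/def2-SVP in the gas phase, came out 0.5 kcal/mol too small, which counts as a hit. Between the two members, the barrier in electronic energy above the separated molecules at ωB97M-V/def2-TZVP//B3LYP-D3(BJ)/def2-SVP in the gas phase of the isopropyl member lies 3.0 kcal/mol above that of the 3,5-difluorophenyl member.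

The transition states come next. Bond orders are Wiberg bond orders in the IAO basis and charges are IAO charges, at B3LYP-D3(BJ)/def2-SVP. The bonds to look at now are O10-O9 and H10-O5, at the atoms joined to C7. For the bond that breaks at O9, the calculation has O10-O9 measuring 1.81 Å at the transition state of the 3,5-difluorophenyl member and O10-O9 measuring 1.84 Å at the transition state of the isopropyl member. At O5, H10-O5 at the transition state of the isopropyl member, 1.62 Å, is shorter than that bond at the transition state of the 3,5-difluorophenyl member, 1.66 Å.

The alkene side then comes into view, where C8-O10 at the transition state of the 3,5-difluorophenyl member, 2.12 Å, is longer than that bond at the transition state of the isopropyl member, 2.08 Å. The two members are about the same in the C1-O10 distance, the O10-H10 distance, the charge on C8, the charge on C1, the charge on O10, the charge on H10, the charge on O9 and the charge on O5, all at the transition state. Across the two alkene carbons, C8-O10 at the transition state of the 3,5-difluorophenyl member, 2.12 Å, and C1-O10, 2.13 Å, are about the same, and C8-O10 at the transition state of the isopropyl member, 2.08 Å, and C1-O10, 2.11 Å, are about the same. C8-O10 and C1-O10 are about equally far along at the transition state of the 3,5-difluorophenyl member, and C8-O10 and C1-O10 are about equally far along at the transition state of the isopropyl member.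

Each member's own bonds can then be ranked against the transfer of H10. At the transition state of the 3,5-difluorophenyl member, O10-O9 is further along than H10-O5, and at the transition state of the 3,5-difluorophenyl member, O10-H10 is less advanced than C8-O10. In the computed structures of the other member, at the transition state of the isopropyl member, O10-O9 is further along than H10-O5, and at the transition state of the isopropyl member, O10-H10 is less advanced than C8-O10. The transition state is early in both members.

At the end of the step, the reaction energy in electronic energy between the separate, relaxed molecules of the two sides at ωB97M-V/def2-TZVP//B3LYP-D3(BJ)/def2-SVP in the gas phase for the isopropyl member, -51.8 kcal/mol, is higher than that for the 3,5-difluorophenyl member, -53.5 kcal/mol. Finally, the barrier in electronic energy above the separated molecules at B3LYP-D3(BJ)/def2-SVP in the gas phase for the isopropyl member, 10.2 kcal/mol, is higher than that for the 3,5-difluorophenyl member, 8.2 kcal/mol.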